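Student: What happens to the atoms in this step, and how high is its barrier in two kinds of calculation?

Tutor: Read the groups off the drawing: in `[H]/[N:8]=[C:6](\C)[C:1](=[O:3])[NH:2]O>>C[C:6]([NH:8][NH:2]O)=[C:1]=[O:3]` the reactant has a methyl group on C6, a hydrogen on the imine nitrogen N8, and a hydrogen and a hydroxyl group on the amide nitrogen N2. What changes in this step is this: a nitrogen-nitrogen bond forms, a carbon-nitrogen bond breaks, a carbon-carbon single bond becomes a double bond and a carbon-nitrogen double bond becomes a single bond; the class of this step holds steps that start from one molecule, taken from a public data set and computed anew, that share one pattern of such changes with it. In the steps of one class the same bonds change and the same ones share an atom; the members have at most 9 non-hydrogen atoms.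

The reactant is a single open chain, a hydroxamic acid with its carbonyl carbon C1 joined to the imine carbon C6, and the two nitrogens stand on these neighbouring carbons, N2 on C1 and N8 on C6. In the step the N2-C1 bond breaks and the new N2-N8 bond forms. The C1-C6 bond rises to a double bond, and the C6-N8 bond drops to a single bond. At the saddle point C1, C6, N8 and N2 form a ring of four atoms, with O3 outside it. The product `C[C:6](=[C:1]=[O:3])[NH:8][NH:2]O` is a ketene with a nitrogen-nitrogen bond in its side chain: C1 now bears C6 and O3 alone, by two double bonds; C6 bears the methyl group and N8; N8 bears a hydrogen and N2; N2 bears a hydrogen and the hydroxyl group.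

Counted from the minimum at the reactant end of the path: electronic energies, gas phase, geometries from B3LYP-D3(BJ)/def2-SVP throughout. The barrier of this step: 85.2 kcal/mol at B3LYP-D3(BJ)/def2-SVP; 88.1 kcal/mol at ωB97M-V/def2-TZVP; the move, +2.9 kcal/mol. That move has a median of +2.0 kcal/mol in its class (67 steps computed alike) and runs from -0.9 kcal/mol to +4.8 kcal/mol in eight of ten: this step lies inside that span. The class's median move, +2.0 kcal/mol, is smaller than the allowance, so it is the allowance that counts; what carries over to a next step computed alike is the barrier at B3LYP-D3(BJ)/def2-SVP plus the class's median, with an allowance of 2.9 kcal/mol, as an estimate of the barrier at ωB97M-V/def2-TZVP: in the class itself that held for eight of ten or more of the steps. This step's own barriers, 85.2 kcal/mol at B3LYP-D3(BJ)/def2-SVP and 88.1 kcal/mol at ωB97M-V/def2-TZVP, differ by 2.9 kcal/mol; with the median added the sum reads 87.2 kcal/mol and misses by 0.9 kcal/mol: within the allowance. The 67 steps counted include this step.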